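A: The forecaster's first thought went to the step as drawn: `[C:1]1([c:7]2c(OC1(C)C)ncn(c2=O)CCCn1cncc1)=[CH2:9].[N:2](C)([CH2:6])C>>n1ccn(c1)CCCn1c([c:7]2[C:1](C(C)(Oc2nc1)C)[CH2:9][CH2:6][N:2](C)C)=O`. As drawn, the step is an addition of a carbon radical at the unsubstituted end of a vinyl arene. The forecaster pictured C6 bonding to C9, with the unpaired electron moving onto C1. It judged that this new radical would be tertiary and conjugated with the pyrimidinone ring through C7, and it expected marked stabilisation from that.

B: What did it make of the nitrogen?

A: The forecaster reasoned that the lone pair on N2 would make the attacking radical strongly electron-rich. It argued that the alkene should be electron-poor through conjugation to a ring with a carbonyl group and ring nitrogens. Charge should flow from the aminoalkyl fragment into the alkene at the saddle point, and that flow should bring the barrier down.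

B: What would hold the barrier up, then?

A: The forecaster thought the radical carbon would have to pyramidalise a little. It expected the amino radical to give up some of its lone-pair stabilisation, and that should keep the barrier from vanishing. It also expected the partners to give up part of the attraction binding them, and that should add to the barrier.

B: And the two methyl groups beside C1?

A: The forecaster judged that they would matter little at the terminal carbon C9.

B: What did it picture for the forming bond?

A: The forecaster reasoned that a clearly exothermic step should have an early transition state. It expected C9-C6 to be long at that point.

B: How high does the barrier lie?

A: Counting starts at the complex of the two partners, in gas-phase electronic energy. OrbMol v2 (a neural network potential) supplied both energies and geometries. The climb comes out as a 7.7 kcal/mol barrier. The blind guess of 7.0 kcal/mol for the barrier turned out 0.7 kcal/mol too low. Just one starting conformer and arrangement of the partners was followed.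

B: And the energy of the whole step?

A: The calculation shows a reaction energy of -22.5 kcal/mol, between the minima at either end.

B: As drawn, C9-C6 forms and C9-C1 falls to a single bond. What do the optimised structures give for the bonds around the reacting carbons?

A: They give C9-C1 at 1.33 Å at the path's reactant end, a C1-C7 distance of 1.45 Å at the path's reactant end and an N2-C6 distance of 1.37 Å at the reactant end of the path. Next stand a C9-C1 distance of 1.37 Å at the saddle point, a C1-C7 distance of 1.44 Å at the saddle point and an N2-C6 distance of 1.38 Å in the transition state. Then come a C9-C1 distance of 1.49 Å at the path's product end, a C1-C7 distance of 1.38 Å at the path's product end and an N2-C6 distance of 1.45 Å at the end of the path.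

B: And C9-C6 itself?

A: Computed, the new bond shows C9-C6 of length 1.55 Å in the path's last minimum and a C9-C6 distance of 2.28 Å at the transition state. The forecast of 2.30 Å for C9-C6 came out 0.02 Å too long. The potential imitates ωB97M-V/def2-TZVPD.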